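`Fc1ccc([C:8]#[N+:1][O-:6])cc1.C[C:9](F)=[CH2:5]`

Of the bonds C8-C9, O6-C5, C8-N1 and C9-C5, which have to be made and which are reduced in `Fc1ccc([C:8]#[N+:1][O-:6])cc1.C[C:9](F)=[CH2:5]>>C[C@:9]1(F)[C:8](c2ccc(F)cc2)=[N:1][O:6][CH2:5]1`?

As drawn, from left to right, this step is a 1,3-dipolar cycloaddition of a nitrile oxide to an alkene.

Which molecules come in? One is `[O-:6][N+:1]#[C:8]c1ccc(F)cc1`, a benzene ring with a fluorine on one ring carbon and, para to it, the carbon C8 of the nitrile oxide. C8 carries a triple bond to N1, which bears a formal positive charge. N1 in turn carries O6, which bears a formal negative charge. The other is `[CH2:5]=[C:9](C)F`, in which C9 and C5 are joined by a double bond. C9 bears a methyl group and a fluorine, and C5 is a methylene end with two hydrogens.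

Which atoms meet? C8 meets C9, the alkene carbon with the fluorine and the methyl group, and C8-C9 forms. O6 meets the methylene end C5, and O6-C5 forms. Two bonds form, one at each end of the unit C8, N1, O6. These five atoms are the reacting atoms, and at the saddle point they form a ring of five atoms.

Which bonds are reduced? C8-N1 drops from a triple to a double bond. C9-C5 drops to a single bond. N1 and O6 are joined in both drawings.

What is new in the product? `C[C@@:9]1(F)[CH2:5][O:6][N:1]=[C:8]1c1ccc(F)cc1` contains a new ring of five atoms and has no formal charges. C9 now bears four different groups and is drawn with one configuration, and the fluorophenyl group stays on C8.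

The geometries come from B3LYP-D3(BJ)/def2-SVP; the barriers, electronic energies in the gas phase, count from the separated molecules. This step's barrier reads 13.5 kcal/mol at B3LYP-D3(BJ)/def2-SVP and 18.8 kcal/mol at ωB97M-V/def2-TZVP, a move by +5.3 kcal/mol. The 1,453 steps of its class computed alike show +4.9 kcal/mol in the median for that change, eight of ten between +3.8 kcal/mol and +5.7 kcal/mol: this step lies inside that span. Add the class's median to a barrier at B3LYP-D3(BJ)/def2-SVP: in eight of ten or more of these steps the sum lay within 1.1 kcal/mol of the barrier at ωB97M-V/def2-TZVP; on a next step of the class allow for as much. This step's own sum, 18.4 kcal/mol, misses its barrier at ωB97M-V/def2-TZVP by 0.4 kcal/mol: within the allowance.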